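`COC(=O)C[C:3]#[N+:9][S-:6].C/[CH:2]=[CH:4]/CC#N`

Start with what the drawing asks of you. Two bonds have to be made, C3-C2 and S6-C4, and none has to break outright: `COC(=O)C[C:3]#[N+:9][S-:6].C/[CH:2]=[CH:4]/CC#N>>COC(=O)C[C:3]1=[N:9][S:6][C@@H:4](CC#N)[C@@H:2]1C`. Read the left side with me. In `COC(=O)C[C:3]#[N+:9][S-:6]` a chain with the ester group runs out to C3, C3 is triple-bonded to N9, and N9 is joined to S6, with the positive formal charge on N9 and the negative one on S6. In `C/[CH:2]=[CH:4]/CC#N` C2 and C4 are the two alkene carbons; C2 bears a methyl group and C4 a methylene that carries the cyano group.

Now the right side. The product `COC(=O)C[C:3]1=[N:9][S:6][C@@H:4](CC#N)[C@@H:2]1C` holds a five-membered ring. C3 stays joined to N9 and N9 to S6, while C3 now reaches C2 and S6 now reaches C4, so C2 and C4 close the loop. The formal charges are gone, C2-C4 drops to a single bond, and C3-N9 is drawn double where it was triple. You can see which end meets which: C3 meets the carbon with the methyl group, S6 the carbon with the methylene. C3 keeps its chain with the ester group, and C2 and C4 are both drawn as stereocentres, each with one hydrogen. As drawn, from left to right, this step is a 1,3-dipolar cycloaddition of a nitrile sulfide to an alkene.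

Three things stay open for the walk along the path: the place of the transition state, the height of the barrier, and the state of C3-C2 and S6-C4 along the way. For the numbers, energies are given in electronic energy at B3LYP-D3(BJ)/def2-SVP in the gas phase, unless something else is named, and a barrier is counted from the complex of the two partners. One more convention: by bond order is meant the Wiberg bond order in the IAO basis.

Where does the transition state lie? The transition state lies at 33% of the stretch of the path in which the bonds change. Judged by how far the bond changes have come, the transition state is early. Keep your eye on C3-C2 and S6-C4 there: at 33% of the stretch of the path in which the bonds change the electronic energy at B3LYP-D3(BJ)/def2-SVP in the gas phase is 13.3 kcal/mol above the complex of the two partners, with C3-C2 at 2.21 Å (bond order 0.29), S6-C4 at 2.77 Å (0.25).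

How high is the barrier, then? The calculation gives a barrier of 13.3 kcal/mol in electronic energy above the complex of the two partners at B3LYP-D3(BJ)/def2-SVP in the gas phase. Beside it stands a barrier of 16.5 kcal/mol in electronic energy above the complex of the two partners at ωB97M-V/def2-TZVP//B3LYP-D3(BJ)/def2-SVP in the gas phase. The path has a single stage.

Stay with C3-C2 and S6-C4 as the path runs on: at 99% of the stretch of the path in which the bonds change the electronic energy at B3LYP-D3(BJ)/def2-SVP in the gas phase is 25.9 kcal/mol below the complex of the two partners, with C3-C2 at 1.54 Å (bond order 0.96), S6-C4 at 2.13 Å (0.86). The point at 99% of that stretch is not the path's end: its energy stands 9.7 kcal/mol above the minimum at the product end of the path. The step has a reaction energy in electronic energy between the minima at the two ends of the path at B3LYP-D3(BJ)/def2-SVP in the gas phase that comes to -35.6 kcal/mol. For steps of this kind the more reliable ωB97M-V/def2-TZVP puts the reaction energy about 10 kcal/mol lower than B3LYP-D3(BJ)/def2-SVP does, which would make it about -46 kcal/mol for this step.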